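The forecaster saw two drawn molecules, the product, the list of bonds that change, and the name of the method. It saw no geometry, no energy and no orbital. The reaction as drawn is `C[C:5]#[N+:1][O-:7].COC(=O)[C:6]#[C:3]C(F)(F)F>>COC(=O)[c:6]1[o:7][n:1][c:5](C)[c:3]1C(F)(F)F`.

What can anyone read off these drawings? Partner A is `C[C:5]#[N+:1][O-:7]`, which bears N1, C5 and O7, and partner B is `COC(=O)[C:6]#[C:3]C(F)(F)F`, which bears C3 and C6. In partner A a methyl group stands on C5, and the chain runs from C5 through N1 to O7. In partner B the triple bond joins C3, which carries the trifluoromethyl group, to C6, which carries the ester group. C5-C3 forms and O7-C6 forms, so a ring closes, and the product is `COC(=O)c1onc(C)c1C(F)(F)F`.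

How did the forecast get from there to the two distances? The forecaster reasoned that the filled orbital of partner A would feed into the empty orbital of partner B. The forecaster mistook C5 for the nucleophilic end of partner A, but in a nitrile oxide that end is the oxygen. From that mistaken premise it reasoned that this main interaction would drive the carbon-carbon bond, so that bond should be the shorter of the two at the saddle point. The carbon-oxygen bond was expected to stay longer.

How did it place the saddle point along the path, and how high? The forecaster argued that much energy would be released on making the ring, so the transition state should look like the reactants. The barrier, it reasoned, would be lowered by the two groups on the triple bond. The forecaster expected the trifluoromethyl group beside C3 and the weak donor character of partner A to push it up again.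

What does the optimised saddle point look like? The reacting atoms form a ring of five atoms there, and the structure has a single imaginary frequency of 376i cm-1. The carbon-carbon contact comes with C5-C3 measuring 2.22 Å at the transition state. On that distance, the forecast of 2.20 Å for C5-C3 is 0.02 Å shorter than the calculated value and counts as a hit.

Where does the oxygen stand? The same structure shows O7-C6 measuring 2.32 Å. The forecast of 2.45 Å for O7-C6 is 0.13 Å longer than the calculated value and counts as a hit.

How far have the bonds changed at that point? A word on definitions comes in here: the bond orders are of Wiberg's kind, in the IAO basis and the charges are IAO charges, at B3LYP-D3(BJ)/def2-SVP. By that count, C5-C3 has covered 22% of the way to its product bond order at the transition state, and O7-C6 has covered 16% of the way to its product bond order. Over both, the two forming bonds have made 19% of their change in bond order on average. As for the place of the saddle point on the path, the blind forecast that the transition state would be early holds: the saddle point is early.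

What passes between the two molecules? By the frontier orbitals, the gap from the HOMO of partner A to the LUMO of partner B at B3LYP-D3(BJ)/def2-SVP, 4.8 eV, is smaller than the gap from the HOMO of partner B to the LUMO of partner A at B3LYP-D3(BJ)/def2-SVP, 9.1 eV. In charge, partner A has given up 0.11 e of charge at the transition state.

What does it cost to reach the saddle point? For the energies, what follows is electronic energy at ωB97M-V/def2-TZVP on geometries from B3LYP-D3(BJ)/def2-SVP in the gas phase wherever nothing else is named, with each barrier counted from the complex of the two partners. Bending the molecules has its price: the electronic distortion energy of partner B at B3LYP-D3(BJ)/def2-SVP in the gas phase, 7.9 kcal/mol, is smaller than that of partner A, 14.4 kcal/mol. Against this stands an electronic interaction energy of -18.1 kcal/mol between the two distorted partners at the transition state at B3LYP-D3(BJ)/def2-SVP in the gas phase. Counted from free molecules, the result is a 4.1 kcal/mol barrier in electronic energy above the separated molecules at B3LYP-D3(BJ)/def2-SVP in the gas phase. The whole step comes with a reaction energy in electronic energy between the minima at the two ends of the path at ωB97M-V/def2-TZVP//B3LYP-D3(BJ)/def2-SVP in the gas phase that comes to -83.5 kcal/mol. The climb itself comes out as a 14.9 kcal/mol barrier in electronic energy above the complex of the two partners at ωB97M-V/def2-TZVP//B3LYP-D3(BJ)/def2-SVP in the gas phase. For this height, the blind forecast of 12.0 kcal/mol for the barrier in electronic energy above the complex of the two partners at ωB97M-V/def2-TZVP//B3LYP-D3(BJ)/def2-SVP in the gas phase lies 2.9 kcal/mol under the calculated value.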